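Read from `N#CC[N:1]=[N+:2]=[N-:7].CC[C:5]#[C:9]C>>CC[c:5]1[n:7][n:2][n:1](CC#N)[c:9]1C`, the bonds to be made are N1-C9 and N7-C5, and the bonds that stay in place at a changed order are N1-N2, N2-N7 and C9-C5; nothing breaks. The step drawn here, read from left to right, is a 1,3-dipolar cycloaddition of an azide to an alkyne. The azide is `N#CC[N:1]=[N+:2]=[N-:7]`, a chain of three nitrogen atoms in the order N1, N2, N7. As drawn, N1 is double-bonded to N2 and N2 is double-bonded to N7, with a formal positive charge on N2 and a formal negative charge on N7. N7 is the end of the chain and bears no substituent. N1 bears the one substituent of the azide, a methylene group that carries a cyano group, and the cyano group stands outside the reacting atoms. The alkyne is `C[C:9]#[C:5]CC`, with C5 and C9 joined by the triple bond. C5 bears an ethyl group and C9 bears a methyl group, so the two ends of the alkyne differ. The drawn step pairs the methyl-bearing C9 with N1 and the ethyl-bearing C5 with N7. The product, `CC[c:5]1[n:7][n:2][n:1](CC#N)[c:9]1C`, holds a new five-membered triazole ring made of N1, N2, N7, C5 and C9, and it carries no formal charges. In this ring N1 keeps its methylene group with the cyano group, C9 keeps its methyl group and C5 keeps its ethyl group, while N7 stays free of any substituent. Barriers from the separated molecules, in electronic energy, in the gas phase, on geometries optimised at B3LYP-D3(BJ)/def2-SVP. +3.6 kcal/mol: by so much this step's barrier moves from B3LYP-D3(BJ)/def2-SVP, 13.7 kcal/mol, to B3LYP-D3(BJ)/def2-TZVP, 17.3 kcal/mol. That move has a median of +3.6 kcal/mol in its class (131 steps computed alike) and runs from +3.0 kcal/mol to +4.9 kcal/mol in eight of ten: this step lies inside that span. What to allow for on a next step of this class computed alike: 1.3 kcal/mol around the barrier at B3LYP-D3(BJ)/def2-SVP with the class's median added, as in eight of ten or more of these steps. For this step the sum is 17.3 kcal/mol and the barrier at B3LYP-D3(BJ)/def2-TZVP 17.3 kcal/mol: 0.0 kcal/mol apart, within the allowance; without the median added the miss is 3.6 kcal/mol; this step is one of the 131 steps counted.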